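`COC(OC)/[C:2](=[N:3]\C)[O:9][c:5]1ccccc1>>COC(OC)[C:2]([N:3](C)[c:5]1ccccc1)=[O:9]`

`C/[N:3]=[C:2](\CC#N)[O:9][c:5]1ccccc1>>C[N:3]([C:2](CC#N)=[O:9])[c:5]1ccccc1`

As drawn, from left to right, either reaction is a Chapman rearrangement.

The single change between the two structures is the group on C2: the dimethoxymethyl member carries there a carbon with one hydrogen and two methoxy groups, the cyanomethyl member a methylene carbon with a cyano group. The rest of the two drawings is identical. Each reactant is an aryl imidate. C2 is joined by a double bond to N3, which bears a methyl group, and by a single bond to O9, which is attached to the phenyl ring through the ring carbon C5. In both reactions the phenyl ring passes from oxygen to nitrogen: the new bond C5-N3 forms and C5-O9 breaks. In the same step C2-N3 drops to a single bond and O9-C2 rises to a double bond. C2 keeps its three neighbours as drawn, and it stands next to N3 and O9, the two atoms that exchange C5. The varied group therefore sits on the atom between the two reacting heteroatoms, and it passes into the product as drawn, with no bond of its own changed. The products are tertiary amides, in which C2 is the carbonyl carbon and N3 carries both the methyl group and the phenyl ring: an amide of dimethoxyacetic acid from the dimethoxymethyl member, an amide of cyanoacetic acid from the cyanomethyl member.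

The level B3LYP-D3(BJ)/def2-SVP and the gas phase apply to every barrier here; no lower barrier is named where the two lie within 1.0 kcal/mol; one set of geometries, from B3LYP-D3(BJ)/def2-SVP, serves both kinds of energy, and the harmonic frequencies come from there too; the two barriers have the same kind of zero: the reactant at its lowest located minimum; for the free energies every molecule counts as an ideal gas at 1 atm and 298.15 K.

The dimethoxymethyl member comes to a barrier of 41.1 kcal/mol in electronic energy, the cyanomethyl member to one of 42.5 kcal/mol: the dimethoxymethyl member has the lower barrier, by 1.4 kcal/mol.

In free energy the barrier is 40.7 kcal/mol for the dimethoxymethyl member and 41.7 kcal/mol for the cyanomethyl member; with 1.0 kcal/mol between the two, the barriers are too close to call.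

The barriers move by -0.4 kcal/mol for the dimethoxymethyl member and by -0.8 kcal/mol for the cyanomethyl member between electronic energy and free energy: the gap (the cyanomethyl member's barrier less the dimethoxymethyl member's) goes from +1.4 kcal/mol to +1.0 kcal/mol and so moves by 0.4 kcal/mol.

Taking the counted pairs of the class together, 178 pairs of 132 reactions, barriers move by 1.0 kcal/mol in the median, gaps by 0.5 kcal/mol, each taken without its sign; in eight of ten pairs the gap moves by 0.9 kcal/mol at most; counted over the 99 pairs whose gap is called in electronic energy: the same order in free energy in 79, the other order in none, too close to call in 20; this pair is among those counted.

As for a further pair of this class, the estimate of the gap in free energy is the gap in electronic energy, to within 0.9 kcal/mol in eight cases of ten; the barriers themselves move at least twice as far: 1.0 kcal/mol in the median against 0.5 kcal/mol; these numbers leave aside how near the harmonic treatment comes to the truth.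

For this pair the gap's move is 0.4 kcal/mol: within the 0.9 kcal/mol that covers eight cases of ten; the pair's order, called in electronic energy, comes too close to call in free energy.

How often such an estimate holds was counted on some computed cases of the class; for further cases it may hold less often.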